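`C[N+:2](C)(C)[N-:6][C:7](=O)[CH:9]1CC1`

The reactant carries a trimethylammonium nitrogen, N2, with a formal positive charge, bonded directly to N6, which has a formal negative charge. N6 also bears the carbonyl carbon C7, and C7 bears a cyclopropyl group through its ring carbon C9. The step as drawn is `C[N+:2](C)(C)[N-:6][C:7](=O)[CH:9]1CC1>>C[N:2](C)C.O=[C:7]=[N:6][CH:9]1CC1`. As drawn, from left to right, this step is a Curtius-type rearrangement of an N-acyl aminimide, the carbon group passing from the acyl carbon to nitrogen as the tertiary amine leaves. One bond forms and two break: C9-N6 forms, C9-C7 breaks and N6-N2 breaks. In the same step, C7-N6 rises to a double bond. The carbonyl oxygen stays on C7, and the cyclopropyl ring stays intact on the way to trimethylamine and the isocyanate.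

From the structures, the separated charges of the reactant should be costly in the gas phase. The forecaster reasoned that releasing a neutral amine and a neutral isocyanate should remove that separation. It concluded that this should drive the step clearly downhill. Formation of the stable isocyanate was expected to add to that driving force. The forecaster reasoned that the cyclopropyl carbon should migrate well. The forecaster thought that trimethylamine should be a reasonably good neutral leaving group. The forecaster expected it to leave less readily than dinitrogen. An acyl azide would then be expected to have the lower barrier and the more exothermic reaction.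

The level is ωB97M-V/def2-TZVP//B3LYP-D3(BJ)/def2-SVP in the gas phase and the energies are given in electronic energy, unless something else is named; a barrier is counted from the reactant at its lowest located minimum. For this saddle point the calculation gives a barrier of 40.6 kcal/mol in electronic energy above the reactant at its lowest located minimum at ωB97M-V/def2-TZVP//B3LYP-D3(BJ)/def2-SVP in the gas phase. On the height of this barrier, the blind forecast of 33.0 kcal/mol for the barrier in electronic energy above the reactant at its lowest located minimum at ωB97M-V/def2-TZVP//B3LYP-D3(BJ)/def2-SVP in the gas phase lies 7.6 kcal/mol under the calculated value.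

The same geometries can be taken to other levels. With the saddle point and the minima on both sides kept as optimised at B3LYP-D3(BJ)/def2-SVP, the barrier in electronic energy above the reactant at its lowest located minimum in the gas phase comes to 37.0 kcal/mol at B3LYP-D3(BJ)/def2-SVP, 41.5 kcal/mol at M06-2X/def2-TZVP, 39.8 kcal/mol at ωB97X-D/6-311+G(d,p), 42.4 kcal/mol at ωB97X-D/def2-SVP and 40.6 kcal/mol at ωB97M-V/def2-TZVP. Set against the geometry's own level, going from B3LYP-D3(BJ)/def2-SVP to M06-2X/def2-TZVP//B3LYP-D3(BJ)/def2-SVP, in electronic energy in the gas phase, raises the barrier, counted from the reactant at its lowest located minimum, by 4.5 kcal/mol. Likewise, going from B3LYP-D3(BJ)/def2-SVP to ωB97X-D/6-311+G(d,p)//B3LYP-D3(BJ)/def2-SVP, in electronic energy in the gas phase, raises the barrier, counted from the reactant at its lowest located minimum, by 2.8 kcal/mol. A third comparison stays with the same geometries: going from B3LYP-D3(BJ)/def2-SVP to ωB97X-D/def2-SVP//B3LYP-D3(BJ)/def2-SVP, in electronic energy in the gas phase, raises the barrier, counted from the reactant at its lowest located minimum, by 5.4 kcal/mol.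

What remains is where the step leads. The step has a reaction energy of -19.0 kcal/mol in electronic energy between the minima at the two ends of the path at ωB97M-V/def2-TZVP//B3LYP-D3(BJ)/def2-SVP in the gas phase. The path also shows a reaction energy of -24.8 kcal/mol in electronic energy between the minima at the two ends of the path at B3LYP-D3(BJ)/def2-SVP in the gas phase. The two sides show a reaction energy of -11.6 kcal/mol in electronic energy between the separate, relaxed molecules of the two sides at ωB97M-V/def2-TZVP//B3LYP-D3(BJ)/def2-SVP in the gas phase. The blind forecast of -22.0 kcal/mol for the reaction energy in electronic energy between the separate, relaxed molecules of the two sides at ωB97M-V/def2-TZVP//B3LYP-D3(BJ)/def2-SVP in the gas phase lies 10.4 kcal/mol under the calculated value.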